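In `CC[C:2](O)([OH:3])[CH2:9]C.[O:7]=[NH:6]>>CC[C:2](O)=[O:3].C[CH2:9][NH:6][OH:7]`, two bonds have to be made, N6-C9 and O7-H3, and two have to be broken, C9-C2 and H3-O3.

What do the two partners bring? In `CC[C:2](O)([OH:3])[CH2:9]C`, C2 carries two hydroxyl groups and an ethyl group on either side. C9 is the methylene carbon of one of these ethyl groups, and H3 is the hydrogen on O3. In `[NH:6]=[O:7]`, N6 carries one hydrogen and is double-bonded to O7.

What has to happen to them? The ethyl group that holds C9 has to pass from C2 to N6, with its methyl end staying on C9, and H3 has to pass from O3 to O7. C2-O3 rises to a double bond, and N6-O7 drops to a single bond. The other hydroxyl group on C2 stays where it is, and N6 keeps its hydrogen. The products are `CC[C:2](=[O:3])O`, which holds C2 and O3, and `C[CH2:9][NH:6][OH:7]`, which holds C9, N6, O7 and H3. The reacting atoms C2, O3, H3, O7, N6 and C9 form a ring of six atoms at the transition state.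

Three things are open. Where along the path does the transition state lie? How high is it? And do the four bonds named at the start change together or one after the other?

For the numbers, energies are given in electronic energy at B3LYP-D3(BJ)/def2-SVP in the gas phase, unless something else is named, and a barrier is counted from the complex of the two partners. For the bonds, the charges are IAO charges and the bond orders are of Wiberg's kind, in the IAO basis.

At the saddle point, the bonds to look at are the two on C9, N6-C9 and C9-C2, and the two on H3, O7-H3 and H3-O3. At 44% of the stretch of the path in which the bonds change the electronic energy at B3LYP-D3(BJ)/def2-SVP in the gas phase is 55.2 kcal/mol above the complex of the two partners, with N6-C9 at 2.21 Å (bond order 0.35), O7-H3 at 1.36 Å (0.29), C9-C2 at 2.28 Å (0.41), H3-O3 at 1.07 Å (0.58). The climb to this structure is a 55.2 kcal/mol barrier in electronic energy above the complex of the two partners at B3LYP-D3(BJ)/def2-SVP in the gas phase. Beside it, the calculation has a 66.2 kcal/mol barrier in electronic energy above the complex of the two partners at ωB97M-V/def2-TZVP//B3LYP-D3(BJ)/def2-SVP in the gas phase. As for its place, the transition state lies at 44% of the stretch of the path in which the bonds change, and judged by how far the bond changes have come, the transition state is early.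

Do the bonds change together? Take the two on C9: C9-C2 is half changed at 40% of the stretch of the path in which the bonds change, and N6-C9 is half changed at 50% of that stretch. Then the two on H3: O7-H3 is half changed at 49% of that stretch, and H3-O3 is half changed at 49% of that stretch. Now compare them at the saddle point. C9-C2 is further along than N6-C9 at the transition state, and at the transition state, O7-H3 and H3-O3 are about equally far along. Across the two pairs, at the transition state, O7-H3 is less advanced than C9-C2, and at the transition state, C9-C2 is further along than H3-O3. Seen as a whole, the path has a single stage.

Past the saddle point, the same four bonds are the ones to read again, at a point in the closing part of the stretch. At 98% of the stretch of the path in which the bonds change the electronic energy at B3LYP-D3(BJ)/def2-SVP in the gas phase is 7.7 kcal/mol below the complex of the two partners, with N6-C9 at 1.58 Å (bond order 0.97), O7-H3 at 0.97 Å (0.77), C9-C2 at 2.74 Å (0.01), H3-O3 at 1.62 Å (0.11).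

At 98% of that stretch the path is not yet at its end: the energy there lies 20.8 kcal/mol above the minimum at the product end of the path. The calculation finds a reaction energy in electronic energy between the minima at the two ends of the path at B3LYP-D3(BJ)/def2-SVP in the gas phase that comes to -28.5 kcal/mol.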